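The bonds to make in `COC(=O)[CH:3]=[N+:1]=[N-:5].C/[CH:9]=[N:7]/C>>COC(=O)[C@H:3]1[N:1]=[N:5][N:7](C)[C@H:9]1C` are C3-C9 and N5-N7. The step drawn here, read from left to right, is a 1,3-dipolar cycloaddition of a diazo compound to an imine.

What are the two molecules? The diazo compound `COC(=O)[CH:3]=[N+:1]=[N-:5]` is the methyl ester of diazoacetic acid. Its carbon C3 carries one hydrogen and the ester group and is joined by a double bond to N1. N1 bears the formal positive charge and is joined in turn to the terminal N5, which bears the formal negative charge. The imine `C/[CH:9]=[N:7]/C` has its double bond between C9 and N7. C9 carries a methyl group and one hydrogen, N7 carries a methyl group, and the two methyl groups lie on opposite sides of that double bond as drawn.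

Which atom meets which? C3, the carbon of the diazo unit, joins C9, the carbon of the imine, in the new bond C3-C9. The terminal nitrogen N5 joins the imine nitrogen N7 in the new bond N5-N7.

What becomes of the double bonds already present? C3-N1 drops to a single bond, and C9-N7 drops to a single bond. Between N1 and N5 the drawing has a double bond on both sides of the arrow.

What is new in the product? It holds a five-membered ring of C3, N1, N5, N7 and C9, and it carries no formal charges as drawn. C3 and C9 are now stereocentres, with the ester group on C3 and the methyl group on C9.

Both barriers are electronic energies in the gas phase, counted from the separated molecules, on geometries from B3LYP-D3(BJ)/def2-SVP. This step's barrier is 26.2 kcal/mol at M06-2X/def2-TZVP and 24.2 kcal/mol at ωB97M-V/def2-TZVP: it moves by -2.0 kcal/mol. That move has a median of -1.7 kcal/mol in its class (46 steps computed alike) and runs from -2.4 kcal/mol to -0.9 kcal/mol in eight of ten: this step lies inside that span. What to allow for on a next step of this class computed alike: 0.8 kcal/mol around the barrier at M06-2X/def2-TZVP with the class's median added, as in eight of ten or more of these steps. For this step too the sum came within the allowance: 24.5 kcal/mol, 0.3 kcal/mol from its barrier at ωB97M-V/def2-TZVP; with nothing added the two barriers lie 2.0 kcal/mol apart; this step is itself among the 46 steps counted.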